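Start with what the drawing shows. The reactant `C/[C:6]([OH:3])=[C:8](\N)[CH:7]=O` is an enol whose double bond runs between C6 and C8. C6 carries a methyl group and the hydroxyl oxygen O3. C8 carries an amino group and the aldehyde carbon C7. The products are the aminoalkyne `C[C:6]#[C:8]N` and formic acid, `O=[CH:7][OH:3]`. To get there, the hydroxyl group has to change its carbon. C7-O3 forms, C6-O3 breaks and C8-C7 breaks. The link between C6 and C8, drawn double in the reactant, is drawn triple in the product. The reacting atoms C6, O3, C7 and C8 make up a ring of four atoms at the transition state.

What would one expect from these structures alone? The forecaster reasoned that a rearrangement through four centres should be costly. It reasoned that the products would give back too small a reward for cutting a carbon-carbon and a carbon-oxygen single bond, so the barrier was expected to be a very demanding one. On the sequence, the forecaster argued that the amino nitrogen could push its lone pair through the double bond toward C6. The forecaster concluded that C6-O3 should therefore stretch as O3 takes hold of C7, and that C8-C7 would give way only afterwards. The forecaster judged the carbon-carbon bond to be a strong one and the products to be energy-rich, so the transition state was expected to look like the products. The forecaster pictured a phase of oxygen transfer and then a second phase of carbon-carbon cleavage, and it expected a single saddle point for both.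

Now to the computed path, with two conventions set down beforehand. For the energies, barriers are counted from the minimum at the reactant end of the path; unless something else is named they are given in electronic energy, in the gas phase, at B3LYP-D3(BJ)/def2-SVP. For the bonds, by bond order is meant the Wiberg bond order in the IAO basis.

The place to look in the middle of the journey is O3, sitting between its old carbon and its new one, with the aldehyde carbon still attached to C8: at 50% of the stretch of the path in which the bonds change the electronic energy at B3LYP-D3(BJ)/def2-SVP in the gas phase is 55.2 kcal/mol above the minimum at the reactant end of the path, with C7-O3 at 1.80 Å (bond order 0.34), C8-C7 at 1.54 Å (0.88), C6-O3 at 1.64 Å (0.79).

How do the two bonds to oxygen relate over the whole route? The calculation finds that along the path C6-O3 and C7-O3 change together. As for the other pair of bonds in question, the blind forecast that C6-O3 would change before C8-C7 along the path has the numbers leaning in its favour: they put C6-O3 ahead, though not by enough on every measure for a firm call.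

Next comes the top of the hill. The path passes over a barrier of 78.2 kcal/mol in electronic energy above the minimum at the reactant end of the path at B3LYP-D3(BJ)/def2-SVP in the gas phase. A single-point energy on the same geometry gives a barrier of 78.2 kcal/mol in electronic energy above the minimum at the reactant end of the path at ωB97M-V/def2-TZVP//B3LYP-D3(BJ)/def2-SVP in the gas phase. On the height, the blind forecast of 54.0 kcal/mol for the barrier in electronic energy above the minimum at the reactant end of the path at B3LYP-D3(BJ)/def2-SVP in the gas phase lies 24.2 kcal/mol under the calculated value. Regarding the position of that summit, the blind forecast that the transition state would be late does not hold: judged by how far the bond changes have come, the transition state is central. The forecast that the path would run in two stages does not hold: the path has a single stage.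

What remains is the product end, where the thing to check is whether formic acid and the aminoalkyne stand as separate molecules: at 100% of the stretch of the path in which the bonds change the electronic energy at B3LYP-D3(BJ)/def2-SVP in the gas phase is 43.5 kcal/mol above the minimum at the reactant end of the path, with C7-O3 at 1.37 Å (bond order 1.00), C8-C7 at 2.51 Å (0.05), C6-O3 at 2.68 Å (0.00).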